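`C=[C:2]=[C:7](C)/[CH:6]=[N:3]\N`

The reacting atoms form a ring of four at the transition state: C2, C7, C6 and N3. The reaction as drawn: `C=[C:2]=[C:7](C)/[CH:6]=[N:3]\N>>C=[C:2]1[N:3](N)[CH:6]=[C:7]1C`. Start on the left. A methylene end is double-bonded to C2, and C2 is double-bonded to C7, so C2 is the carbon with two double bonds. C7 carries a methyl group and a single bond to C6. C6 bears one hydrogen and is double-bonded to N3, and N3 carries an amino group. The left side has no ring and no bond between N3 and C2. Now the right. A four-membered ring is drawn, with the amino group still on N3, the methyl group still on C7, and the methylene end still double-bonded to C2. The hydrogen stays on C6.

Reading the two sides against each other gives the bookkeeping. N3-C2 is the one bond that forms. C7-C2 drops to a single bond. C7-C6 rises to a double bond. C6-N3 drops to a single bond. The bond from C2 to the methylene end and the bond from N3 to the amino group are drawn alike on both sides.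

Two conventions for these notes. One: what follows is electronic energy at B3LYP-D3(BJ)/def2-SVP in the gas phase wherever nothing else is named, with each barrier counted from the minimum at the reactant end of the path. The other: the bond orders are of Wiberg's kind, in the IAO basis and the charges are IAO charges.

Watch N3-C2 on the climb: at 27% of the stretch of the path in which the bonds change the electronic energy at B3LYP-D3(BJ)/def2-SVP in the gas phase is 59.3 kcal/mol above the minimum at the reactant end of the path, with N3-C2 at 2.22 Å (bond order 0.37). Where does the transition state lie? The transition state lies at 36% of the stretch of the path in which the bonds change. How high does it stand? The calculation gives a barrier of 60.8 kcal/mol in electronic energy above the minimum at the reactant end of the path at B3LYP-D3(BJ)/def2-SVP in the gas phase. Beside it stands a barrier of 62.1 kcal/mol in electronic energy above the minimum at the reactant end of the path at ωB97M-V/def2-TZVP//B3LYP-D3(BJ)/def2-SVP in the gas phase. How far has the bond change come at that saddle point? Judged by how far the bond change has come at the transition state, 46% (under 40% early, over 60% late), the transition state is central; the per cent of the stretch says where it lies on the way, which is another measure. Which point of the stretch marks the middle of the change in N3-C2? N3-C2 reaches half of its change at 39% of the stretch of the path in which the bonds change. Along the path the bonds change in one stage.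

Back to N3-C2 on the other side of the saddle point: at 78% of the stretch of the path in which the bonds change the electronic energy at B3LYP-D3(BJ)/def2-SVP in the gas phase is 35.7 kcal/mol above the minimum at the reactant end of the path, with N3-C2 at 1.76 Å (bond order 0.85). The point at 78% of that stretch is not the path's end: its energy stands 23.5 kcal/mol above the minimum at the product end of the path. In the calculation, the step carries a reaction energy of 12.2 kcal/mol in electronic energy between the minima at the two ends of the path at B3LYP-D3(BJ)/def2-SVP in the gas phase.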